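The bonds to be made and broken are read off the labelled reaction `Fc1ccccc1[C:5]#[N+:6][S-:2].COC[C:4]#[CH:1]>>COC[c:4]1[s:2][n:6][c:5](-c2ccccc2F)[cH:1]1`. The step drawn here, read from left to right, is a 1,3-dipolar cycloaddition of a nitrile sulfide to an alkyne. Two bonds form, C5-C1 and S2-C4, and each joins an atom of one reactant to an atom of the other. None of the drawn bonds breaks. Two further changes concern the triple bonds of the reactants, C5-N6 and C1-C4. The nitrile sulfide is a chain of three atoms, C5, N6 and S2. C5 is triple-bonded to N6 and carries a fluorophenyl group, in which the fluorine stands on the ring carbon next to the carbon bonded to C5. N6 carries a formal positive charge and stands between C5 and S2. S2 carries a formal negative charge and is bonded to N6 alone, so the two ends of the chain are C5 and S2. The alkyne is terminal. C1 bears one hydrogen, and C4 bears a methoxymethyl group, a methylene joined to an oxygen that carries a methyl group. The pairing of ends is fixed by the drawn product: C5 meets the hydrogen-bearing C1, and S2 meets the substituted C4. New in the product is a five-membered ring of S2, N6, C5, C1 and C4, in which C5-N6 and C1-C4 are now ring bonds. C5 keeps the fluorophenyl group, C1 its hydrogen and C4 the methoxymethyl group, and the product carries formal charges on none of its atoms. Gas phase, electronic energies, barriers from the separated molecules; the geometries come from B3LYP-D3(BJ)/def2-SVP. Between B3LYP/def2-SVP and B3LYP-D3(BJ)/def2-SVP this step's barrier moves by -7.1 kcal/mol: from 12.6 kcal/mol to 5.5 kcal/mol. Over 298 steps of the class, computed alike, that change has a median of -8.1 kcal/mol; its middle eight tenths run from -10.0 kcal/mol to -6.1 kcal/mol: this step lies inside that span. For a next step of this class computed alike: add the class's median to the barrier at B3LYP/def2-SVP and allow for 2.0 kcal/mol: so near the sum came to the barrier at B3LYP-D3(BJ)/def2-SVP in eight of ten or more of these steps. Held against this step: the sum, 4.5 kcal/mol, lies 1.0 kcal/mol from the barrier at B3LYP-D3(BJ)/def2-SVP, 5.5 kcal/mol: inside the allowance.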